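Look at the two carbons that react here: one end of the chain has a carbon bearing two hydroxyl groups and a hydrogen, the other end has a carboxylic acid carbon, and an ether oxygen and a methylene group lie between them: `O[C:6](CO[CH:3](O)[OH:5])=[O:1]>>O[CH:6](CO[C:3](O)=[O:5])[OH:1]`. What changes in this step is this: a carbon-hydrogen bond forms, a hydrogen-oxygen bond forms, a carbon-hydrogen bond breaks, a hydrogen-oxygen bond breaks, a carbon-oxygen single bond becomes a double bond and a carbon-oxygen double bond becomes a single bond; the class of this step holds steps that start from one molecule, taken from two public data sets and computed anew, that share one pattern of such changes with it. Membership goes by the changing bonds and by which of them share an atom, not by what else the molecule bears; the largest member has 10 non-hydrogen atoms.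

What do you have in the reactant? C3 carries H3, the hydroxyl oxygen O5 with its hydrogen H5, a second hydroxyl group and the ether oxygen. C6 carries the carbonyl oxygen O1, a hydroxyl group and the methylene carbon. Where do the two hydrogens go? H3 goes from C3 to C6: C3-H3 breaks and C6-H3 forms. H5 goes from O5 to O1: O5-H5 breaks and O1-H5 forms. Two carbon-oxygen bonds change as well: C3-O5 rises to a double bond and C6-O1 drops to a single bond. At the saddle point the reacting atoms form a ring of six atoms. And what do you have in the product, `[O:5]=[C:3](O)OC[CH:6](O)[OH:1]`? C3 now bears the carbonyl oxygen O5, a hydroxyl group and the ether oxygen, and C6 now bears the former H3, the new hydroxyl group O1-H5, the hydroxyl group it already had and the methylene carbon.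

Barriers from the minimum at the reactant end of the path, in electronic energy, in the gas phase, on geometries optimised at B3LYP-D3(BJ)/def2-SVP. From B3LYP/def2-SVP to B3LYP-D3(BJ)/def2-SVP this step's barrier goes from 42.2 kcal/mol to 41.5 kcal/mol: by -0.7 kcal/mol. Over 80 steps of the class, computed alike, that change has a median of -0.5 kcal/mol; its middle eight tenths run from -1.2 kcal/mol to +0.1 kcal/mol: this step lies inside that span. A small median move, -0.5 kcal/mol: the allowance is what to mind; for a next step of this class computed alike, add the class's median to its barrier at B3LYP/def2-SVP and allow 0.7 kcal/mol either way for the barrier at B3LYP-D3(BJ)/def2-SVP: the sum lay that near in eight of ten or more of the steps counted. If nothing is added, this step's barrier at B3LYP/def2-SVP is 0.7 kcal/mol off the one at B3LYP-D3(BJ)/def2-SVP; with the median added the sum reads 41.7 kcal/mol and misses by 0.2 kcal/mol: within the allowance. This step belongs to the 80 steps counted.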